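Look with me at the step as drawn: `C[N-:7][N+:8]#[C:4]C(F)(F)F.COC[C:5]#[C:6]C>>COC[c:5]1[n:7](C)[n:8][c:4](C(F)(F)F)[c:6]1C`. What sits on the reacting atoms? Take the left-hand molecule, `C[N-:7][N+:8]#[C:4]C(F)(F)F`. C4 carries a trifluoromethyl group, N7 carries a methyl group, and N8 carries no group at all. N7 bears the negative formal charge and N8 the positive one. Now the right-hand molecule, `COC[C:5]#[C:6]C`. C5 carries a methoxymethyl group, with a methylene carbon standing between C5 and the ether oxygen, and C6 carries a methyl group. You find a hydrogen on neither C5 nor C6.

As drawn, from left to right, this step is a 1,3-dipolar cycloaddition of a nitrile imine to an alkyne.

Which atoms of the nitrile imine meet which atoms of the alkyne? Read the labels through to the product, `COC[c:5]1[n:7](C)[n:8][c:4](C(F)(F)F)[c:6]1C`. C4 has C6 as a neighbour there: C4-C6 is a new bond. N7 has C5 as a neighbour there: N7-C5 is a new bond. Those are the two bonds that form, and no bond breaks. The ring of the product runs from N7 to N8, on to C4, C6 and C5, and back to N7.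

And the bonds that were there from the start? C4-N8 is drawn as a triple bond in the nitrile imine, C6-C5 as a triple bond in the alkyne, and in the product you meet both as bonds of the ring. N8-N7 joins the same two nitrogens on both sides of the arrow. The product, as drawn, carries no formal charge.

Where do the groups end up? The methyl group stays on N7 and the methoxymethyl group stays on C5, and these two atoms are neighbours in the ring. The methyl group on C6 stands between the methoxymethyl group on C5 and the trifluoromethyl group on C4. Every ring carbon bears a group, and N8 is the one ring atom that bears none.

And between the two ends of the path? At the saddle point the reacting atoms form a ring of five atoms: C4, C6, C5, N7 and N8.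

Counted from the complex of the two partners, the energies are electronic, at B3LYP-D3(BJ)/def2-SVP in the gas phase; how far a bond has come is measured by the share made of its change in Wiberg bond order from end to end of the path. This step's barrier is 11.8 kcal/mol and its reaction energy -107.6 kcal/mol. The saddle point has C4-C6 at 2.37 Å (bond order 0.21) and N7-C5 at 2.45 Å (bond order 0.17). There the two forming bonds have come 15% of their way on the mean; in its class, 149 steps computed alike, the median is 15% and eight of ten lie between 13% and 17%: this step lies inside that span. Up to a reaction energy of -107.9 kcal/mol, their median, these steps make up the more downhill half, with saddle points at a median of 14%; the other half at 16%: 2 points apart, the more downhill half the less far along, but step by step the tie is weak (a correlation of +0.44 between reaction energy and progress; under +0.50): in this class the two halves do not part clearly; this step is of the less downhill half. Three classes computed alike, in the order of their median reaction energies, each with that median and with the median of how far the bonds have come at its saddle points: this step's own class, 149 steps: -107.9 kcal/mol, 15%; 54 steps of the kind a ring closure of an alpha-diazoimine to a 1,2,3-triazole: -22.4 kcal/mol, 20%; 158 steps of the kind a loss of carbon monoxide from a furan-2,3-dione to an alpha-oxoketene: +18.8 kcal/mol, 69%. Within 2 points of the median of this step's class: there lie eight of ten or more of its steps, and so much a next step of the class has to allow for.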